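The drawn structures carry the whole problem: `c1cc(OC[C@@H]2CO2)cc(c1)C(=O)/[CH:1]=[CH:8]/c1sccc1.[CH:2]1[CH:9]=[CH:3]C[CH:5]=1.C1CCCCC1NC(Nc1cc(C(F)(F)F)cc(C(F)(F)F)c1)=S>>[CH:9]1=[CH:2][C@H:5]2C[C@@H:3]1[C@H:1]([C@@H:8]2c1sccc1)C(=O)c1cccc(OC[C@H]2OC2)c1.FC(c1cc(NC(=S)NC2CCCCC2)cc(C(F)(F)F)c1)(F)F`. On the left stand three molecules. The substrate has a ketone whose carbonyl carbon joins an aryl ring to C1, and C1 is double-bonded to C8, which bears a thiophene ring. The aryl ring carries an ether side chain that ends in an epoxide. The cyclopentadiene has the double bonds C5-C2 and C9-C3, joined by the single bond C2-C9, and its ring methylene links C5 to C3. The aryl cyclohexyl thiourea stands unchanged on both sides. In the product, C8-C5 and C1-C3 are new bonds, C1-C8, C5-C2 and C9-C3 are single bonds, and C2-C9 is a double bond. In kind, the step is a Diels-Alder reaction of an unsaturated carbonyl compound with a thiourea beside it.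

The forecaster was given the structures, the changing bonds, the method and the questions, but no number. The forecaster reasoned that the thiourea would make contact with the ketone oxygen. It thought that this contact would withdraw electron density from the enone and lower its acceptor orbital. The forecaster judged C8 to be the electrophilic end of the enone. It concluded that C8-C5 should be clearly shorter than C1-C3 in the transition state. It expected the contact at the ketone to increase this imbalance. The thienyl ring was thought to oppose the imbalance in two ways. The forecaster reasoned that its electron-rich character would make C8 less electrophilic and that its presence would hinder attack at that site. The forecaster concluded that the imbalance should be moderate. For the barrier, the forecaster argued that a diene locked in the required shape should be very reactive. It reasoned that the substrate should be less favourable because the beta substituent would give up its extended conjugation with the enone. The thiourea was thought to offset part of that cost.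

The origin of both energies and geometries is OrbMol v2, a neural network potential. The potential approximates ωB97M-V with def2-TZVPD. Energies and geometries both carry a correction from a small network trained on like steps at the potential's target DFT level. Numbers mean gas-phase electronic energy, counted from the path's first minimum; in that minimum the molecules form a single complex. The height of the step comes next. The calculation arrives at a barrier that comes to 19.4 kcal/mol; the blind forecast of 16.0 kcal/mol for the barrier ended up 3.4 kcal/mol too low. The step as a whole has an energy of reaction of -17.2 kcal/mol between the path's two minima, where the products lie together as one complex. The barrier is counted from a single conformer and arrangement of the partners, and a lower one may exist.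

The geometry comes next. The two new bonds offer a yardstick, with C8-C5 measuring 1.57 Å at the end of the path and C1-C3 measuring 1.57 Å at the product end of the path. The optimised structure of the saddle point has C8-C5 at 2.07 Å in the transition structure; the guess of 2.10 Å for C8-C5 turned out 0.03 Å too long. The bond orders are of Wiberg's kind, by GFN2-xTB. The two new contacts carry a bond order of 0.39 for C8-C5 at the saddle and a bond order of 0.25 for C1-C3. The alkene unit of the substrate shows a bond order of 1.37 for C1-C8. The cyclopentadiene unit shows a bond order of 1.41 for C5-C2, a bond order of 1.41 for C2-C9 and a bond order of 1.48 for C9-C3. The remaining distance completes the geometry, with C1-C3 measuring 2.33 Å at the saddle; the guess of 2.50 Å for C1-C3 turned out 0.17 Å too long. The carbonyl group on the alkene lies under the diene (endo), and the other approach is not told here.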